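Two molecules stand on the board, and we read the groups off them: `Br[C:7]#[N+:5][O-:3].C[C:2](c1c(F)c(F)c(F)c(F)c1F)=[CH2:9]>>C[C@@:2]1(c2c(F)c(F)c(F)c(F)c2F)[C:7](Br)=[N:5][O:3][CH2:9]1` On the left, bromine sits on C7, a triple bond joins C7 to N5, and N5 carries O3, with a positive formal charge on N5 and a negative one on O3. In the alkene, C9 is a methylene end, and C2 carries a methyl group and a pentafluorophenyl ring, with fluorine on all five free ring positions. On the right, C2 is bound to C7 and C9 is bound to O3, so a ring closes through C2, C7, N5, O3 and C9. Two bonds form, C7-C2 and O3-C9. C2-C9 drops to a single bond. C7-N5 is drawn triple on the left and double on the right. Bromine stays on C7, and C2 now carries four different groups.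

The step drawn here, read from left to right, is a 1,3-dipolar cycloaddition of a nitrile oxide to an alkene.

The saddle point and the minima on both sides are optimised at B3LYP-D3(BJ)/def2-SVP, and every other level is a single point on those geometries. At the saddle point the reacting atoms form a ring of five atoms. Three questions now stand open on the board. How high is this saddle point above the two molecules at the geometry's own level? What does each of the other levels do to that figure? And how far down does the product lie at each of them?

Before any figure goes up, we fix the convention: unless something else is named, an energy here is an electronic energy at B3LYP-D3(BJ)/def2-SVP in the gas phase and a barrier is counted from the separated molecules.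

We begin with the shifts, taking the levels one functional after another and keeping that order throughout. In the calculation, going from B3LYP-D3(BJ)/def2-SVP to B3LYP/6-31G(d)//B3LYP-D3(BJ)/def2-SVP, in electronic energy in the gas phase, raises the barrier, counted from the separated molecules, by 7.2 kcal/mol. Next on the board, going from B3LYP-D3(BJ)/def2-SVP to M06-2X/def2-TZVP//B3LYP-D3(BJ)/def2-SVP, in electronic energy in the gas phase, raises the barrier, counted from the separated molecules, by 8.9 kcal/mol. For the third level, going from B3LYP-D3(BJ)/def2-SVP to ωB97M-V/def2-TZVP//B3LYP-D3(BJ)/def2-SVP, in electronic energy in the gas phase, raises the barrier, counted from the separated molecules, by 5.7 kcal/mol.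

Now we write down the barriers themselves, with the geometry's own level at the head of the list.

With the saddle point and the minima on both sides kept as optimised at B3LYP-D3(BJ)/def2-SVP, the barrier in electronic energy above the separated molecules in the gas phase comes to 7.0 kcal/mol at B3LYP-D3(BJ)/def2-SVP, 14.2 kcal/mol at B3LYP/6-31G(d), 15.9 kcal/mol at M06-2X/def2-TZVP and 12.7 kcal/mol at ωB97M-V/def2-TZVP.

What about the other end of the path, the product against the two separate molecules? The geometry's own level yields a reaction energy of -44.9 kcal/mol at B3LYP-D3(BJ)/def2-SVP in the gas phase, in electronic energy, between the separate, relaxed molecules of the two sides. Among the single points, the list opens with a reaction energy of -41.4 kcal/mol at B3LYP/6-31G(d)//B3LYP-D3(BJ)/def2-SVP in the gas phase, in electronic energy, between the separate, relaxed molecules of the two sides. Next we write a reaction energy of -47.7 kcal/mol at M06-2X/def2-TZVP//B3LYP-D3(BJ)/def2-SVP in the gas phase, in electronic energy, between the separate, relaxed molecules of the two sides. The list closes with a reaction energy of -51.8 kcal/mol at ωB97M-V/def2-TZVP//B3LYP-D3(BJ)/def2-SVP in the gas phase, in electronic energy, between the separate, relaxed molecules of the two sides.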